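`COC(=O)[C:8]1=[C:5](Oc2ccccc2)[O:10][C:3](=[O:7])[C:2]1=[O:1]`

Notes to self, starting from what sits around the reacting atoms: C8 carries a methyl ester group, C5 carries a phenoxy group, and C2 and C3 are neighbouring carbonyl carbons, with O1 on C2 and O7 on C3. The reaction as drawn: `COC(=O)[C:8]1=[C:5](Oc2ccccc2)[O:10][C:3](=[O:7])[C:2]1=[O:1]>>COC(=O)[C:8]([C:5](Oc1ccccc1)=[O:10])=[C:2]=[O:1].[C-:3]#[O+:7]`.

The step drawn here, read from left to right, is a loss of carbon monoxide from a furan-2,3-dione to an alpha-oxoketene.

The reactant, `COC(=O)[C:8]1=[C:5](Oc2ccccc2)[O:10][C:3](=[O:7])[C:2]1=[O:1]`, is a five-membered ring of four carbons and one oxygen. C3 is the lactone carbonyl carbon, bonded to the ring oxygen O10 and to the ketone carbon C2. C5 holds two oxygens, O10 and the phenoxy oxygen, and has its double bond to C8.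

Two bonds break: O10-C3 and C3-C2. C3 and O7 make up the second product, `[C-:3]#[O+:7]`, carbon monoxide, drawn with a triple bond, a formal negative charge on C3 and a formal positive charge on O7. O10 stays on C5, where O10-C5 rises to a double bond and C8-C5 drops to a single bond. C5 is now the carbonyl carbon of a phenyl ester. C2-C8 rises to a double bond, and the ketene unit of `COC(=O)[C:8](=[C:2]=[O:1])[C:5](=[O:10])Oc1ccccc1` runs C8, C2, O1 in the drawing. In that product C8 is bonded to three carbons: the carbonyl carbon of the methyl ester group, C5 and C2.

The barriers told here are electronic energies, all at B3LYP-D3(BJ)/def2-SVP; a solvent model enters by single points alone, on the geometries optimised in the gas phase; barriers are heights above the reactant at its lowest located minimum. This step's barrier is 19.6 kcal/mol in the gas phase and 24.2 kcal/mol in a conductor-like polarizable continuum model of acetonitrile: a change of +4.6 kcal/mol. With 368 steps of this class counted, the shift of the barrier has +3.1 kcal/mol as its median and +1.8 kcal/mol to +3.7 kcal/mol as the span of eight in ten; this step is one of the counted; it lies above that span. With a further step of the class in view, to get the barrier in the conductor-like model of acetonitrile, add 3.1 kcal/mol to the one in the gas phase, the margin being 1.3 kcal/mol (so far does the span reach from its median); the margin tells how well the one medium's barrier can stand in for the other's, nothing on the continuum model's accuracy. Carried out on this step, the rule gives 19.6 kcal/mol plus 3.1 kcal/mol, that is 22.7 kcal/mol; the calculation in the conductor-like model of acetonitrile gives 24.2 kcal/mol; the two lie 1.5 kcal/mol apart, outside the margin; had nothing been added, 4.6 kcal/mol would lie between the two.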